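Notes on this one, so I can come back to it later. Begin with what the forecaster could see: the structures, the bonds that change, the level and the medium. It could see no number of the calculation, so no energy, no length and no bond order went into its reasoning.

The step, with labels on the reacting atoms: `c1ccc([C:9]#[N+:2][S-:8])cc1.C[C:6](c1ncco1)=[CH2:3]>>C[C@@:6]1(c2ncco2)[C:9](c2ccccc2)=[N:2][S:8][CH2:3]1`.

As drawn, from left to right, this step is a 1,3-dipolar cycloaddition of a nitrile sulfide to an alkene.

Partner A is `[S-:8][N+:2]#[C:9]c1ccccc1`, which bears N2, S8 and C9, and partner B is `[CH2:3]=[C:6](C)c1ncco1`, which bears C3 and C6.

Reading the drawing first. The chain C9, N2, S8 runs through partner A, with the phenyl ring on C9 and sulfur at the far end. In partner B, C3 is the bare methylene end, and C6 carries a methyl group and an oxazole ring. Two bonds form, C9-C6 and S8-C3, and a five-membered ring closes through C3, C6, C9, N2 and S8. C6-C3 drops to a single bond. C9-N2 is drawn triple on the left and double on the right. In the product C6 is a quaternary carbon, with methyl, oxazole, C3 and C9 around it.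

Now the forecaster's line of thought. The forecaster judged partner A a high-energy, reactive dipole. It concluded that the addition should be strongly exothermic and that the transition state should be early. Both forming bonds should then still be long at the transition state. It expected S8-C3 to be the longer of the two because bonds to sulfur are long. It expected C9-C6 to stay long as well because of the hindrance at C6. The forecaster reasoned that the barrier would combine three things: an electronic part, the penalty of bringing two molecules together, and the cost of making a quaternary carbon at C6.

Now the calculation. The path runs in one stage.

The setting, unless another is named: free energy (harmonic, 1 M), B3LYP-D3(BJ)/def2-TZVP//B3LYP-D3(BJ)/def2-SVP, the gas phase, with a barrier measured from the separated molecules.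

How high is the climb? The purely electronic figure comes out as a 5.7 kcal/mol barrier at B3LYP-D3(BJ)/def2-SVP in the gas phase, in electronic energy, above the separated molecules. The figure to keep in mind is a 20.0 kcal/mol barrier at B3LYP-D3(BJ)/def2-TZVP//B3LYP-D3(BJ)/def2-SVP in the gas phase, in free energy (harmonic, 1 M), above the separated molecules. The blind forecast of 24.0 kcal/mol for the barrier in free energy (harmonic, 1 M) above the separated molecules at B3LYP-D3(BJ)/def2-TZVP//B3LYP-D3(BJ)/def2-SVP in the gas phase lies 4.0 kcal/mol over the calculated value.

Over the whole step, the calculation has a reaction energy of -18.5 kcal/mol at B3LYP-D3(BJ)/def2-TZVP//B3LYP-D3(BJ)/def2-SVP in the gas phase, in free energy (harmonic, 1 M), between the separate, relaxed molecules of the two sides.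

Next, the frontier orbitals of each partner. Partner A has the HOMO of partner A at -5.7 eV at B3LYP-D3(BJ)/def2-SVP and the LUMO of partner A at -1.9 eV at B3LYP-D3(BJ)/def2-SVP. Partner B has the HOMO of partner B at -6.4 eV at B3LYP-D3(BJ)/def2-SVP and the LUMO of partner B at -1.2 eV at B3LYP-D3(BJ)/def2-SVP. The gap from the HOMO of partner A to the LUMO of partner B at B3LYP-D3(BJ)/def2-SVP, 4.6 eV, and the gap from the HOMO of partner B to the LUMO of partner A at B3LYP-D3(BJ)/def2-SVP, 4.4 eV, are about the same.

What does it cost to bend the partners into their saddle-point shapes? Here the electronic distortion energy of partner A at B3LYP-D3(BJ)/def2-SVP in the gas phase, 18.4 kcal/mol, is larger than that of partner B, 9.6 kcal/mol. Set against that price stands an electronic interaction energy of -22.4 kcal/mol between the two distorted partners at the transition state at B3LYP-D3(BJ)/def2-SVP in the gas phase.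

The bond orders are of Wiberg's kind, in the IAO basis and the charges are IAO charges, at B3LYP-D3(BJ)/def2-SVP.

Which way does charge move between the partners? Partner A has given up 0.10 e of charge at the transition state, and partner B has taken up 0.10 e of charge at the transition state. The atom to check is sulfur, where the calculation has -0.10 e on S8 at the reactant end of the path, then 0.09 e on S8 at the transition state.

On to the geometry of the saddle point, carbon pair to begin with. The optimised structure has a C9-C6 distance of 2.32 Å, and the path ends at a C9-C6 distance of 1.55 Å at the product end of the path. The blind forecast of 2.40 Å for C9-C6 at the transition state is 0.08 Å longer than the calculated value and counts as a hit.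

Same question for the sulfur end. The computed structure has an S8-C3 distance of 2.47 Å, and the path ends at an S8-C3 distance of 1.84 Å at the product end of the path. The blind forecast of 2.60 Å for S8-C3 at the transition state is 0.13 Å longer than the calculated value and counts as a hit.

How far have the bonds come? The forming bonds carry a C9-C6 bond order of 0.26 and an S8-C3 bond order of 0.40. The bonds present from the start stand at a C9-N2 bond order of 2.15 and a C6-C3 bond order of 1.47. C9-C6 stands at 27% of its change in bond order, and S8-C3 stands at 41% of its change in bond order. The path has a synchronicity of 0.80 at the transition state. The two forming bonds have made 34% of their change in bond order on average at the transition state. The blind forecast that the transition state would be early holds: this is an early transition state. For steps of this kind the more reliable ωB97M-V/def2-TZVP puts the reaction energy about 11 kcal/mol lower than B3LYP-D3(BJ)/def2-TZVP does, which would make it about -30 kcal/mol in free energy for this step.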